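`C1CC1[C:4](C1CC1)=[CH:2][CH2:9][N:3]=[N+:8]=[N-:5]`

Two cyclopropyl rings sit on C4, and C4 has a double bond to C2 and no hydrogen. Next to it, C2 bears one hydrogen and is joined to C9, a methylene carbon, and C9 bears the azide group through N3. The step as drawn is `C1CC1[C:4](C1CC1)=[CH:2][CH2:9][N:3]=[N+:8]=[N-:5]>>C1CC1[C:4](C1CC1)([N:5]=[N+:8]=[N-:3])[CH:2]=[CH2:9]`. As drawn, from left to right, this step is a [3,3]-sigmatropic shift of an allylic azide (Winstein rearrangement).

The reactant `[N-:5]=[N+:8]=[N:3][CH2:9][CH:2]=[C:4](C1CC1)C1CC1` is an alkene with both cyclopropyl rings on one end and the azide-bearing methylene on the other. Each ring is attached to C4 through one ring carbon, and each is drawn the same on both sides of the arrow. In the azide group, N3 is bonded to C9 and N8, and N8 is bonded to N5, the terminal nitrogen. N8 carries a formal positive charge, N5 a formal negative charge and N3 no formal charge. N5-N8 and N8-N3 are drawn as double bonds on both sides.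

Read along the chain from N5, the atoms are N8, N3, C9, C2 and C4, with N5 and C4 as its two ends. One bond forms and one breaks in this step. N5-C4 is the new bond, and N3-C9 breaks. C9-C2 rises to a double bond, and C2-C4 drops to a single bond.

In the product `[CH2:9]=[CH:2][C:4]([N:5]=[N+:8]=[N-:3])(C1CC1)C1CC1`, C4 now bears N5 as well as C2 and the two cyclopropyl rings. C2 and C9 form a terminal vinyl group, and the formal negative charge of the azide group stands on N3.

Electronic energies in the gas phase, barriers from the reactant at its lowest located minimum; both levels on geometries from B3LYP-D3(BJ)/def2-SVP. The barrier of this step: 24.0 kcal/mol at B3LYP-D3(BJ)/def2-SVP; 26.4 kcal/mol at ωB97M-V/def2-TZVP; the move, +2.4 kcal/mol. In its class, 54 steps computed alike, the same change comes to +2.5 kcal/mol in the median and to between +2.2 kcal/mol and +3.3 kcal/mol in eight of ten: this step lies inside that span. A next step of this class computed alike: its barrier at B3LYP-D3(BJ)/def2-SVP plus the class's median, give or take 0.8 kcal/mol, is what to expect at ωB97M-V/def2-TZVP: it held in eight of ten or more of these steps. For this step the sum is 26.5 kcal/mol and the barrier at ωB97M-V/def2-TZVP 26.4 kcal/mol: 0.1 kcal/mol apart, within the allowance; with nothing added the two barriers lie 2.4 kcal/mol apart; this step is one of the 54 steps counted.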